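`C[C:8](=[CH2:4])[CH-:3][N+:7](c1ccc(C#N)cc1)=[CH2:1]`

What does one group on N7 do to a ring closure that makes a single new bond? Here are the two reactions you will compare. The 4-cyanophenyl member is `C[C:8](=[CH2:4])[CH-:3][N+:7](c1ccc(C#N)cc1)=[CH2:1]>>C[C:8]1=[CH:3][N:7](c2ccc(C#N)cc2)[CH2:1][CH2:4]1`, and the trifluoromethyl member is `C[C:8](=[CH2:4])[CH-:3][N+:7](C(F)(F)F)=[CH2:1]>>C[C:8]1=[CH:3][N:7](C(F)(F)F)[CH2:1][CH2:4]1`.

Start with what you can read off the drawings. Each reactant is an open chain with a methylene end at C1 and another at C4. N7 carries a formal positive charge and C3 a formal negative charge, and both are neutral in the product. C1-C4 forms. Each product holds a five-membered ring. N7-C1 drops to a single bond, C8-C4 drops to a single bond, and C3-C8 rises to a double bond.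

Where does the change sit? The varied group stands on N7, and N7 is bonded directly to C1, one end of the new bond. So the group sits next to an atom that gains a bond, and everything else in the two molecules is alike.

That leaves you with some open questions. What does the swap do to the barrier? What does each transition state look like? And where does each step end?

One convention covers the energies ahead: the setting, unless another is named: electronic energy, ωB97M-V/def2-TZVP//B3LYP-D3(BJ)/def2-SVP, the gas phase; a barrier is measured from the reactant at its lowest located minimum. Take the barrier now. In the calculation, going from the 4-cyanophenyl member to the trifluoromethyl member lowers the barrier in electronic energy above the reactant at its lowest located minimum at ωB97M-V/def2-TZVP//B3LYP-D3(BJ)/def2-SVP in the gas phase by 3.0 kcal/mol, from 7.8 kcal/mol to 4.8 kcal/mol.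

Now turn to the transition states, and keep one further convention in mind: the charges are IAO charges and the bond orders are of Wiberg's kind, in the IAO basis, at B3LYP-D3(BJ)/def2-SVP. Where on the path does each saddle point stand? The transition state is early in both members.

Next, ask about the new bond, the one bond that forms as drawn. How long is it at the saddle point? C1-C4 at the transition state of the 4-cyanophenyl member, 2.54 Å, is shorter than that bond at the transition state of the trifluoromethyl member, 2.59 Å.

What about the two carbons at its ends? The two members are about the same in the charge on C1 and the charge on C4, all at the transition state.

Now follow each path down to its ring. Where does the step end? The reaction energy in electronic energy between the reactant and the product, each at its lowest located minimum at ωB97M-V/def2-TZVP//B3LYP-D3(BJ)/def2-SVP in the gas phase for the trifluoromethyl member, -60.6 kcal/mol, is lower than that for the 4-cyanophenyl member, -53.2 kcal/mol.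

You can now set the two barriers side by side once more, this time from the geometry's own calculation: the barrier in electronic energy above the reactant at its lowest located minimum at B3LYP-D3(BJ)/def2-SVP in the gas phase for the trifluoromethyl member, 5.8 kcal/mol, is lower than that for the 4-cyanophenyl member, 7.4 kcal/mol.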